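A forecaster saw the two sides of the reaction, the bonds that change, the level and the medium; it saw no number of the calculation. The drawn reaction is `c12n[c:4](c(nc1nc(N1CC(NCC1)=O)nc2N1CCCC1)NCc1ccccc1)[Cl:1].C[S-:5]>>c1c(CNc2nc3c(n[c:4]2[S:5]C)c(nc(N2CC(NCC2)=O)n3)N2CCCC2)cccc1.[Cl-:1]`. The substrate holds two fused six-membered rings, and each ring contains two nitrogen atoms. C4 bears Cl1 and is bonded to a ring nitrogen on one side and to the carbon with the benzylamino group on the other. The second ring carries a pyrrolidine and a piperazinone, each joined through a nitrogen atom. The methanethiolate bears its negative charge on S5. C4-S5 forms and C4-Cl1 breaks. What happens here is an attack of an anionic nucleophile at an aromatic carbon that carries a halogen.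

The forecaster reasoned that the neighbouring ring nitrogen and the fused electron-poor ring activated C4. It thought that three amino donors worked against this activation, with the benzylamino group the strongest. The forecaster thought chloride a good leaving group and expected at most a very shallow addition intermediate. It pictured a single transition state with the sulfur well engaged. The forecaster expected the thiolate charge to be strongly bound by a contact to the benzylamino or lactam hydrogen. It reasoned that this binding must be partly given up as the charge spread into the ring. It concluded that this cost would outweigh the favourable setting of an ion and a molecule in the gas phase. The forecaster expected C4-S5 to be longer at the saddle point than in the product. It expected C4-Cl1 to be stretched beyond its normal length, short of dissociation.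

Both geometries and energies rest on the neural network potential OrbMol v2. Gas-phase electronic energy is meant, counted from the complex of both partners. GFN2-xTB supplied charges and Wiberg bond orders.

For the step as drawn the calculation shows a reaction energy of -33.8 kcal/mol between the two end minima, the products lying together as one complex. The step carries a barrier that comes to 8.2 kcal/mol. The blind forecast of 16.0 kcal/mol for the barrier came out 7.8 kcal/mol too high. The start is one located arrangement of the partners, in one conformer, which need not be the lowest.

At the transition state the two changing bonds show a bond order of 0.45 for C4-S5 at the transition state and a bond order of 0.84 for C4-Cl1. Set beside C4-S5 at 1.76 Å at the path's product end, the optimised structure has C4-S5 measuring 2.25 Å at the saddle. The guess of 2.15 Å for C4-S5 ended up 0.10 Å too short. For the departing chlorine, the calculation pairs C4-Cl1 measuring 1.75 Å at the reactant end of the path with C4-Cl1 of length 1.84 Å at the saddle. The guess of 1.98 Å for C4-Cl1 lay 0.14 Å too long. The potential stands in for ωB97M-V with def2-TZVPD. A correction fitted to DFT on like steps lowered the energy of the saddle point by three tenths of a kcal/mol.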